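`O=[C:1]=[CH:5]F.C[Si](C)(C)OC[CH:4]=[O:6]`

Look at the atoms that will react, and at what sits on them. The ketene carbon C5 carries one hydrogen and the group that varies, and its neighbour C1 carries only the doubly bonded oxygen. In the fluoro member the ketene is `O=C=CF`; the chloro member has `O=C=CCl`, the methyl member `CC=C=O` and the bromo member `O=C=CBr`. The partner is always the aldehyde `C[Si](C)(C)OC[CH:4]=[O:6]`. Its carbon C4 carries a hydrogen and a methylene group, and through that methylene it reaches the oxygen of the silyl ether. O6 is the aldehyde oxygen, doubly bonded to C4.

What has to happen? For the fluoro member the whole change is `O=[C:1]=[CH:5]F.C[Si](C)(C)OC[CH:4]=[O:6]>>C[Si](C)(C)OC[C@H:4]1[C@@H:5](F)[C:1](=O)[O:6]1`. C5-C4 forms as a new bond, and C1-O6 forms as a new bond. C5-C1 drops to a single bond, and C4-O6 drops to a single bond. The product `C[Si](C)(C)OC[C@@H]1OC(=O)[C@@H]1F` contains a four-membered lactone ring.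

What differs from member to member? Only the group on C5. It sits directly on an atom that takes a new bond, and one bond away from C1. You can sort the members by the atom attached to C5: a halogen in the fluoro, chloro and bromo members, a carbon in the methyl member.

What would you forecast from the drawings alone? The forecaster reasoned that the aldehyde oxygen would attack C1 and that negative charge would then build up on C5. The forecaster argued that the barrier should depend on how electrophilic C1 is and how well the group on C5 tolerates that charge. The methyl group was expected to do neither job well. All three halogens should make C1 more electrophilic through inductive withdrawal. The forecaster thought that the tight lone pairs of fluorine would repel the charge on C5 and that its back-donation would partly cancel the activation. Chlorine and bromine should spread that charge without such a penalty. Bromine should do this slightly better than chlorine because it is the more polarisable. The forecaster judged that bromo would lie lowest, chloro just above it, fluoro clearly above both and methyl highest.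

How high are the barriers? One note on the numbers: what follows is electronic energy at ωB97M-V/def2-TZVP on geometries from B3LYP-D3(BJ)/def2-SVP in the gas phase wherever nothing else is named, with each barrier counted from the separated molecules.

The blind forecast that the barriers would rise in the order the bromo member, the chloro member, the fluoro member and the methyl member does not hold: in rising order of the barrier in electronic energy above the separated molecules at ωB97M-V/def2-TZVP//B3LYP-D3(BJ)/def2-SVP in the gas phase: the fluoro member, 10.1 kcal/mol; the chloro member, 15.7 kcal/mol; the bromo member, 17.3 kcal/mol; the methyl member, 22.2 kcal/mol. Across the series that makes a range of 12.1 kcal/mol between the lowest and the highest value of the barrier in electronic energy above the separated molecules at ωB97M-V/def2-TZVP//B3LYP-D3(BJ)/def2-SVP in the gas phase in the series.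

Now the reaction energies. In rising order of the reaction energy in electronic energy between the separate, relaxed molecules of the two sides at ωB97M-V/def2-TZVP//B3LYP-D3(BJ)/def2-SVP in the gas phase: the fluoro member, -46.4 kcal/mol; the chloro member, -39.2 kcal/mol, and the bromo member, -38.3 kcal/mol, about the same; the methyl member, -37.1 kcal/mol. Does the reaction energy go along with the barrier here?

Among the four members, in every pair that differs in both, the lower barrier in electronic energy above the separated molecules at ωB97M-V/def2-TZVP//B3LYP-D3(BJ)/def2-SVP in the gas phase goes with the lower reaction energy between the separate, relaxed molecules of the two sides; in one further pair the barrier differs though the reaction energy does not.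

Turn now to the geometry of the saddle point. Start with C5-C4, the bond that reaches the carbon bearing the varied group. The optimised structures have C5-C4 measuring 2.35 Å at the transition state of the fluoro member and C5-C4 measuring 2.36 Å at the transition state of the chloro member. The other two members have C5-C4 measuring 2.39 Å at the transition state of the methyl member and C5-C4 measuring 2.34 Å at the transition state of the bromo member.

And C1-O6, the bond from the aldehyde oxygen to the central ketene carbon? In rising order of the length of C1-O6 at the transition state: the methyl member, 1.71 Å; the bromo member, 1.75 Å, and the chloro member, 1.76 Å, about the same; the fluoro member, 1.86 Å. Does the C1-O6 distance at the transition state go along with the barrier?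

Among the four members, in every pair that differs in both, the lower barrier in electronic energy above the separated molecules at ωB97M-V/def2-TZVP//B3LYP-D3(BJ)/def2-SVP in the gas phase goes with the longer C1-O6 distance at the transition state; in one further pair the barrier differs though that distance does not.

Next come the bond orders: bond orders are Wiberg bond orders in the IAO basis, at B3LYP-D3(BJ)/def2-SVP. What share of its change has C1-O6 made in each member? In rising order of the share of its change in bond order that C1-O6 has made at the transition state: the fluoro member, 34%; the chloro member, 42%, and the bromo member, 43%, and the methyl member, 47%, about the same.

And what about C5-C4? C5-C4 has made 24% of its change in bond order at the transition state of the fluoro member, and C5-C4 has made 26% of its change in bond order at the transition state of the chloro member. In the remaining pair, C5-C4 has made 31% of its change in bond order at the transition state of the methyl member, and C5-C4 has made 28% of its change in bond order at the transition state of the bromo member.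

How evenly do the bonds change? The calculation has a synchronicity of 0.83 at the transition state of the fluoro member and a synchronicity of 0.77 at the transition state of the chloro member. The other two members show a synchronicity of 0.79 at the transition state of the methyl member and a synchronicity of 0.79 at the transition state of the bromo member.

Where does all this place the saddle point on the path? The transition state is early in all four members.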